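`[CH:1]#[N+:5][S-:3].FC(F)(F)[N:7]=[CH2:6]>>FC(F)(F)[N:7]1[CH:1]=[N:5][S:3][CH2:6]1`

`FC(F)[C:1]#[N+:5][S-:3].FC(F)(F)[N:7]=[CH2:6]>>FC(F)[C:1]1=[N:5][S:3][CH2:6][N:7]1C(F)(F)F`

One class holds both reactions shown: taken from left to right as drawn, either one is a 1,3-dipolar cycloaddition of a nitrile sulfide to an imine.

The hydrogen on C1 of the hydrogen member is replaced by a difluoromethyl group in the difluoromethyl member, and that is the single change between the two reactions as drawn. The left-hand side of each reaction holds two molecules. One is the nitrile sulfide, with C1 triple-bonded to N5, N5 bonded to S3, a positive formal charge on N5 and a negative one on S3. The other is the imine, identical in both members, with N7 double-bonded to C6 and a trifluoromethyl group on N7. The right-hand side of each reaction is one molecule with a five-membered ring and no formal charges. Two bonds are new there: C1-N7 forms, and S3-C6 forms. No bond between labelled atoms is gone altogether: C1-N5, triple on the left, is double on the right, and N7-C6 drops to a single bond. The difluoromethyl group stands directly on C1, an atom whose bonds change, on both sides of its reaction: on the left on the carbon triple-bonded to N5, on the right on the ring carbon bonded to N7 and double-bonded to N5.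

The level B3LYP-D3(BJ)/def2-SVP and electronic energy are common to the four reaction energies; reactants and products keep their gas-phase structures, and the solvent model is applied to these in a single-point calculation; a reaction energy is, for both members, the difference between the separate, relaxed molecules of the two sides, left-hand side subtracted from right-hand side; a difference of 1.0 kcal/mol or less is too close to call; above that, the lower reaction energy is the more negative or less positive one.

In the gas phase the hydrogen member shows a reaction energy of -45.9 kcal/mol, the difluoromethyl member one of -46.8 kcal/mol; neither is named as the lower, since 0.9 kcal/mol is too close to call.

Taken in a conductor-like polarizable continuum model of acetonitrile, the reaction energy is -42.1 kcal/mol in the hydrogen member's case and -43.9 kcal/mol in the difluoromethyl member's: a difference of 1.8 kcal/mol, and the difluoromethyl member lies lower.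

The difluoromethyl member's reaction energy less the hydrogen member's equals the energy of an exchange on paper, in which the difluoromethyl member's reaction runs forwards and the hydrogen member's backwards.

The hydrogen member's reaction energy shifts by +3.8 kcal/mol between the gas phase and the conductor-like model of acetonitrile; the difluoromethyl member's shifts by +2.9 kcal/mol; the difference between the two changes by 0.9 kcal/mol, from -0.9 kcal/mol to -1.8 kcal/mol.

For 67 pairs from 56 reactions of the class, 1.8 kcal/mol is the median size of a difference's change, 2.6 kcal/mol that of a reaction energy's shift; in eight pairs out of ten the change is 2.4 kcal/mol or less; for the 51 pairs that can be ranked in the gas phase, the ranking in the conductor-like model of acetonitrile is the same in 48, reversed in 1 and too close to call in 2; this pair was itself counted.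

If the pair is a new one of this class, take the difference as it stands in the gas phase and use that value in the conductor-like model of acetonitrile: eight pairs out of ten stay within 2.4 kcal/mol; of the 51 ranked pairs the ranking survives in 48; single reaction energies are shifted more, but less than twice as much: 2.6 kcal/mol against 1.8 kcal/mol in the median; agreement between the two settings is counted; the accuracy of the continuum model is a separate matter.

For this pair the rule is off by 0.9 kcal/mol, a miss within the 2.4 kcal/mol that covers eight pairs in ten; no ranking can be given in the gas phase; in the conductor-like model of acetonitrile the difluoromethyl member is the lower.

How often such an estimate holds was counted on some computed cases of the class; for further cases it may hold less often.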